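`Br[C:1]#[N+:9][O-:7].C/[N:5]=[CH:4]/CC(F)F`

Two bonds have to be made here, C1-N5 and O7-C4, and the whole change as drawn reads `Br[C:1]#[N+:9][O-:7].C/[N:5]=[CH:4]/CC(F)F>>C[N:5]1[C:1](Br)=[N:9][O:7][C@H:4]1CC(F)F`. Let us take the partners one at a time. In `Br[C:1]#[N+:9][O-:7]`, C1 carries the bromine and is triply bonded to N9, N9 carries the formal positive charge, and O7, bonded to N9, carries the formal negative charge. In `C/[N:5]=[CH:4]/CC(F)F`, N5 bears a methyl group and is doubly bonded to C4, and C4 bears a hydrogen and a methylene linked to a carbon with two fluorines.

As drawn, from left to right, this step is a 1,3-dipolar cycloaddition of a nitrile oxide to an imine.

C1 and O7 are the two ends of the chain C1, N9, O7, and N5 and C4 are the two atoms of the double bond. Now the other side of the arrow, `C[N:5]1[C:1](Br)=[N:9][O:7][C@H:4]1CC(F)F`. Here we count a ring of five atoms, running N5, C1, N9, O7, C4 and back to N5. C1 still holds the bromine and now has a double bond to N9. N5-C4 drops to a single bond. C4 keeps its side chain and is a stereocentre as drawn in the ring. N5 keeps its methyl group.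

We have the structures on the board, and now we ask the path what it does with them. For the numbers to come, unless something else is named, an energy here is an electronic energy at B3LYP-D3(BJ)/def2-SVP in the gas phase and a barrier is counted from the complex of the two partners. For the bonds, the bond orders are of Wiberg's kind, in the IAO basis.

Where does the transition state lie? The transition state lies at 19% of the stretch of the path in which the bonds change. The bonds to watch on this stretch are C1-N5 and O7-C4. 19% of the way along the stretch of the path in which the bonds change, the electronic energy at B3LYP-D3(BJ)/def2-SVP in the gas phase lies 10.2 kcal/mol above the complex of the two partners; C1-N5 measures 2.05 Å (bond order 0.31), O7-C4 measures 2.60 Å (0.12).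

How high is the barrier? The calculation gives a 10.2 kcal/mol barrier at B3LYP-D3(BJ)/def2-SVP in the gas phase, in electronic energy, above the complex of the two partners. Beside it stands a 13.1 kcal/mol barrier at ωB97M-V/def2-TZVP//B3LYP-D3(BJ)/def2-SVP in the gas phase, in electronic energy, above the complex of the two partners.

Is this transition state early or late? Early or late is judged here by the bond orders: on average the two forming bonds have come 20% of their way at the transition state (early under 40%, late over 60%), which makes it early; the place on the way, in per cent of the stretch, is a second measure.

Do C1-N5 and O7-C4 change together, or one after the other? Along the path C1-N5 changes before O7-C4. For each bond separately, C1-N5 reaches half of its change at 30% of the stretch of the path in which the bonds change, and O7-C4 reaches half of its change at 66% of that stretch. The path runs in two stages through a single transition state, with no minimum between them.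

Then we turn again to C1-N5 and O7-C4. 77% of the way along the stretch of the path in which the bonds change, the electronic energy at B3LYP-D3(BJ)/def2-SVP in the gas phase lies 20.8 kcal/mol below the complex of the two partners; C1-N5 measures 1.44 Å (bond order 0.99), O7-C4 measures 1.84 Å (0.62). The path goes on beyond the point at 77% of that stretch: the energy there is still 19.0 kcal/mol above the minimum at the product end of the path. The step has a reaction energy of -39.8 kcal/mol at B3LYP-D3(BJ)/def2-SVP in the gas phase, in electronic energy, between the minima at the two ends of the path.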